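For the step `CC(=O)/[CH:7]=[N+:4](/C)[O-:3].C[C:2]#[C:1]C>>CC(=O)[C@@H:7]1[N:4](C)[O:3][C:1](C)=[C:2]1C`, what barrier and what reaction energy does each level of theory give on the structures optimised at B3LYP-D3(BJ)/def2-SVP? Two bonds have to form, C7-C2 and O3-C1, and the drawing marks none as broken. C7-N4 drops to a single bond, and C2-C1 drops from a triple to a double bond. On the left, C7 carries the acetyl group and a hydrogen, N4 carries a methyl group and the positive formal charge, and O3 carries the negative one. C1 and C2 each bear a methyl group. On the right, C7, N4, O3, C1 and C2 make up a ring of five atoms. As drawn, from left to right, this step is a 1,3-dipolar cycloaddition of a nitrone to an alkyne. The saddle point and the minima on both sides were optimised at B3LYP-D3(BJ)/def2-SVP, and every other level here is a single point on those structures. How high is the barrier at the level of the optimisation, what is the reaction energy there, and what numbers does each other level give? Here the level is B3LYP-D3(BJ)/def2-SVP in the gas phase, energies are told in electronic energy and a barrier is measured from the separated molecules, save where something else is named. For the step as drawn, the calculation gives a 9.1 kcal/mol barrier above the separated molecules, in electronic energy at B3LYP-D3(BJ)/def2-SVP in the gas phase. The second starting number is a -46.4 kcal/mol reaction energy between the separate, relaxed molecules of the two sides, in electronic energy at B3LYP-D3(BJ)/def2-SVP in the gas phase.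

The first single point changes the basis set alone. The step then has a 13.7 kcal/mol barrier above the separated molecules, in electronic energy at B3LYP-D3(BJ)/def2-TZVP//B3LYP-D3(BJ)/def2-SVP in the gas phase. Beside it stands a -39.8 kcal/mol reaction energy between the separate, relaxed molecules of the two sides, in electronic energy at B3LYP-D3(BJ)/def2-TZVP//B3LYP-D3(BJ)/def2-SVP in the gas phase. Going from B3LYP-D3(BJ)/def2-SVP to B3LYP-D3(BJ)/def2-TZVP//B3LYP-D3(BJ)/def2-SVP, in electronic energy in the gas phase, raises the barrier, counted from the separated molecules, by 4.6 kcal/mol.

The next two levels share that basis set and each brings a functional of its own. The first of these assigns the step a 12.0 kcal/mol barrier above the separated molecules, in electronic energy at PBE0-D3(BJ)/def2-TZVP//B3LYP-D3(BJ)/def2-SVP in the gas phase, with a -48.7 kcal/mol reaction energy between the separate, relaxed molecules of the two sides, in electronic energy at PBE0-D3(BJ)/def2-TZVP//B3LYP-D3(BJ)/def2-SVP in the gas phase. Going from B3LYP-D3(BJ)/def2-SVP to PBE0-D3(BJ)/def2-TZVP//B3LYP-D3(BJ)/def2-SVP, in electronic energy in the gas phase, raises the barrier, counted from the separated molecules, by 2.9 kcal/mol. The second assigns it a 13.1 kcal/mol barrier above the separated molecules, in electronic energy at ωB97M-V/def2-TZVP//B3LYP-D3(BJ)/def2-SVP in the gas phase, with a -50.0 kcal/mol reaction energy between the separate, relaxed molecules of the two sides, in electronic energy at ωB97M-V/def2-TZVP//B3LYP-D3(BJ)/def2-SVP in the gas phase. Going from B3LYP-D3(BJ)/def2-SVP to ωB97M-V/def2-TZVP//B3LYP-D3(BJ)/def2-SVP, in electronic energy in the gas phase, raises the barrier, counted from the separated molecules, by 4.0 kcal/mol.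

Two levels remain, each with its own functional and its own basis set. The first of the pair yields a 10.4 kcal/mol barrier above the separated molecules, in electronic energy at M06-2X/6-31G(d)//B3LYP-D3(BJ)/def2-SVP in the gas phase, with a -53.4 kcal/mol reaction energy between the separate, relaxed molecules of the two sides, in electronic energy at M06-2X/6-31G(d)//B3LYP-D3(BJ)/def2-SVP in the gas phase. Going from B3LYP-D3(BJ)/def2-SVP to M06-2X/6-31G(d)//B3LYP-D3(BJ)/def2-SVP, in electronic energy in the gas phase, raises the barrier, counted from the separated molecules, by 1.3 kcal/mol. The last level yields a 14.3 kcal/mol barrier above the separated molecules, in electronic energy at ωB97X-D/6-311+G(d,p)//B3LYP-D3(BJ)/def2-SVP in the gas phase, with a -47.7 kcal/mol reaction energy between the separate, relaxed molecules of the two sides, in electronic energy at ωB97X-D/6-311+G(d,p)//B3LYP-D3(BJ)/def2-SVP in the gas phase. Going from B3LYP-D3(BJ)/def2-SVP to ωB97X-D/6-311+G(d,p)//B3LYP-D3(BJ)/def2-SVP, in electronic energy in the gas phase, raises the barrier, counted from the separated molecules, by 5.2 kcal/mol.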